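I look at the drawn structures. `[CH2:3]=[N+:1]=[N-:6]` is a chain of three atoms. C3 carries two hydrogens and is bonded to N1, and N1 is bonded to N6. N1 carries the formal plus charge and N6 the formal minus charge. The partner is `CCO[C:8](C)=[CH2:9]`. C8 carries an ethoxy group and a methyl group. Its oxygen sits directly on C8. C9 carries two hydrogens and no other group. C8 and C9 are joined by the double bond that must react.

Two ends meet two ends, so two ways of joining them exist. I write both down. One way sends the substituted carbon to the dipole carbon: `[CH2:3]=[N+:1]=[N-:6].CCO[C:8](C)=[CH2:9]>>CCO[C@:8]1(C)[CH2:3][N:1]=[N:6][CH2:9]1`. Here C3-C8 forms and N6-C9 forms. I call this the substituted carbon at carbon path. The other way sends the substituted carbon to nitrogen: `[CH2:3]=[N+:1]=[N-:6].CCO[C:8](C)=[CH2:9]>>CCO[C@:8]1(C)[N:6]=[N:1][CH2:3][CH2:9]1`. Here C3-C9 forms and N6-C8 forms. I call this the substituted carbon at nitrogen path. On both paths C3-N1 drops to a single bond and C8-C9 drops to a single bond. Both products hold a ring of five atoms.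

Which way should it go from the structures alone? The forecaster reasoned that C3 would be the nucleophilic end of the dipole and N6 the electrophilic end. It thought that the ethoxy and methyl groups would stand in the way of C3 and, mistakenly, that they would make C8 electron-rich, when in an enol ether the electron-rich end is the far carbon, C9. From that mistaken premise, the forecaster reasoned that a bond from C3 to C8 would be a mismatch. It argued that C3 should go to C9 and that N6 could tolerate the bond to C8. The forecaster expected that the substituted carbon at nitrogen path would have the lower barrier, because the orbitals should, on that same premise, match there and the groups should stand clear of C3.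

Barriers are counted from the separated molecules; unless something else is named they are given in electronic energy, in the gas phase, at ωB97M-V/def2-TZVP//B3LYP-D3(BJ)/def2-SVP. On the two barriers, the blind forecast that the substituted carbon at nitrogen path would have the lower barrier does not hold: the barrier in electronic energy above the separated molecules at ωB97M-V/def2-TZVP//B3LYP-D3(BJ)/def2-SVP in the gas phase on the substituted carbon at nitrogen path, 23.5 kcal/mol, and that on the substituted carbon at carbon path, 24.2 kcal/mol, are about the same.

Now I go to the saddle points. On the path that joins C3 to C8, the reacting atoms form a ring of five atoms. The saddle point shows lengths of 2.20 Å for C3-C8 and 2.27 Å for N6-C9 at the transition state of the substituted carbon at carbon path. On the path that joins C3 to C9, the reacting atoms also form a ring of five atoms. Its saddle point has lengths of 2.21 Å for C3-C9 and 2.42 Å for N6-C8 at the transition state of the substituted carbon at nitrogen path. How far along are they? The transition state is early in both paths.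

How far apart do the two saddle points lie in energy? The barrier in electronic energy above the separated molecules at ωB97M-V/def2-TZVP//B3LYP-D3(BJ)/def2-SVP in the gas phase of the substituted carbon at carbon path and that of the substituted carbon at nitrogen path lie 0.7 kcal/mol apart, which counts as about the same. I commit to that. The substituted carbon at nitrogen path and the substituted carbon at carbon path lie too close to name a winner.

Now the atoms of the dipole. By bond order is meant the Wiberg bond order in the IAO basis, by charge the IAO charge, at B3LYP-D3(BJ)/def2-SVP. At the carbon end, the charge on C3 at the transition state of the substituted carbon at nitrogen path, -0.27 e, is more positive than that at the transition state of the substituted carbon at carbon path, -0.30 e. At the terminal nitrogen, the charge on N6 at the transition state of the substituted carbon at nitrogen path, -0.16 e, is more negative than that at the transition state of the substituted carbon at carbon path, -0.10 e.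

I turn to the two rings at the end of the paths. The reaction energy in electronic energy between the separate, relaxed molecules of the two sides at ωB97M-V/def2-TZVP//B3LYP-D3(BJ)/def2-SVP in the gas phase on the substituted carbon at nitrogen path, -36.2 kcal/mol, is lower than that on the substituted carbon at carbon path, -32.4 kcal/mol.

One more look at the two barriers. The barrier in electronic energy above the separated molecules at B3LYP-D3(BJ)/def2-SVP in the gas phase on the substituted carbon at nitrogen path, 18.8 kcal/mol, is lower than that on the substituted carbon at carbon path, 20.3 kcal/mol.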